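Faced with `[CH:8]#[N+:1][CH2-:2].CC(C)(C)[C:4]#[C:6]C>>CC(C)(C)[C:4]1=[C:6](C)[CH:8]=[N:1][CH2:2]1`, the forecaster thought of a high-lying dipole meeting a simple alkyne.

What do the structures themselves say? As drawn, from left to right, this step is a 1,3-dipolar cycloaddition of a nitrile ylide to an alkyne. Partner A is `[CH:8]#[N+:1][CH2-:2]`, which bears N1, C2 and C8, and partner B is `C[C:6]#[C:4]C(C)(C)C`, which bears C4 and C6. In partner A the nitrogen N1 stands between C8 and the methylene carbon C2. N1 bears a positive formal charge and C2 a negative one, and C8 carries one hydrogen. In partner B, C4 and C6 share a triple bond; C4 bears a tert-butyl group and C6 a methyl group. The bonds C8-C6 and C2-C4 form. The product is a single ring of five atoms with one nitrogen in it. In that product C4 and C6 are joined by a double bond, and so are C8 and N1.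

How far along should the saddle point stand? The forecaster reasoned that this dipole should react readily and with a strong release of energy. The forecaster concluded that the transition state should be early, with both forming bonds still long.

Which of the two forming bonds should be the shorter there? The forecaster reasoned that the methylene end C2 would carry the nucleophilic character (probably a mistake, since in this nitrile ylide that character is usually assigned to C8) and would tend to run ahead of C8. That supposed tendency should weaken at C4, where the tert-butyl group would push C2-C4 outward. C8 should meet less resistance at the methyl-bearing C6. Two long distances were expected, not very different, with C2-C4 the slightly shorter one.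

How high should the climb be? The forecaster reasoned that the tert-butyl group would add cost and that counting from the complex would add a little more. It expected the alkyl groups on the alkyne to raise its frontier orbitals and offset part of that cost.

Now to the calculation, and to the shape of the path. The path has a single stage, and its saddle point has a single imaginary frequency of 378i cm-1.

What are the two distances at that saddle point? The optimised structure has C8-C6 at 2.42 Å at the transition state. The forecast of 2.45 Å for C8-C6 came out 0.03 Å too long, which counts as a hit. The second new bond appears with C2-C4 at 2.55 Å. The forecast of 2.30 Å for C2-C4 came out 0.25 Å too short. C8-C6 at the transition state, 2.42 Å, is shorter than C2-C4, 2.55 Å. The forecast that C2-C4 would be the slightly shorter one does not hold. For scale, the path ends with C8-C6 at 1.47 Å at the product end of the path and C2-C4 at 1.51 Å.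

How far have the bonds come at that point? Bond orders are Wiberg bond orders in the IAO basis and charges are IAO charges, at B3LYP-D3(BJ)/def2-SVP. The saddle point carries a C8-C6 bond order of 0.22 at the transition state and a C2-C4 bond order of 0.20. At the transition state, C2-C4 and C8-C6 are about equally far along. The two forming bonds have made 20% of their change in bond order on average at the transition state. The blind forecast that the transition state would be early holds: the saddle point is early. Two bonds inside the partners belong to the same picture, with a C6-C4 bond order of 2.57 at the transition state and an N1-C2 bond order of 1.48.

Which way does charge go on the way up? Partner A has given up 0.08 e of charge at the transition state, and partner B has taken up 0.08 e of charge at the transition state. Across the frontier orbitals of the two partners, the gap from the HOMO of partner B to the LUMO of partner A at B3LYP-D3(BJ)/def2-SVP, 6.3 eV, is smaller than the gap from the HOMO of partner A to the LUMO of partner B at B3LYP-D3(BJ)/def2-SVP, 7.2 eV.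

That leaves the energies, and the question of how high the saddle point lies. Unless something else is named, an energy here is an electronic energy at ωB97M-V/def2-TZVP on geometries from B3LYP-D3(BJ)/def2-SVP in the gas phase, and a barrier is counted from the complex of the two partners. Between the ends of the path stands a reaction energy of -87.7 kcal/mol in electronic energy between the minima at the two ends of the path at ωB97M-V/def2-TZVP//B3LYP-D3(BJ)/def2-SVP in the gas phase. The climb to the saddle point comes out as a barrier of 16.2 kcal/mol in electronic energy above the complex of the two partners at ωB97M-V/def2-TZVP//B3LYP-D3(BJ)/def2-SVP in the gas phase. The blind forecast of 12.0 kcal/mol for the barrier in electronic energy above the complex of the two partners at ωB97M-V/def2-TZVP//B3LYP-D3(BJ)/def2-SVP in the gas phase came out 4.2 kcal/mol too low.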